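What does it cost each of the two molecules, in electronic energy, to reach the saddle point of this step? The reaction as drawn is `CC(C)[C:8]#[N+:5][O-:7].CC[C:1]#[CH:4]>>CC[c:1]1[o:7][n:5][c:8](C(C)C)[cH:4]1`. The step drawn here, read from left to right, is a 1,3-dipolar cycloaddition of a nitrile oxide to an alkyne. Partner A is `CC(C)[C:8]#[N+:5][O-:7]`, which bears N5, O7 and C8, and partner B is `[CH:4]#[C:1]CC`, which bears C1 and C4. In partner A, C8 carries an isopropyl group and is triple-bonded to N5, which carries the formal positive charge, while O7 carries the formal negative charge. In partner B, C4 is the terminal alkyne carbon, with its one hydrogen, and C1 carries the ethyl group. Two bonds form, C8-C4 and O7-C1, and they close a ring of five atoms. C4-C1 and C8-N5, drawn triple on the left, stand inside that ring on the right. Does an intermediate lie between the two sides? How far have the new bonds come at the saddle point? Which partner gives electrons to the other?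

In the calculation, the path runs in one stage. The optimised saddle point has C8-C4 at 2.21 Å and O7-C1 at 2.41 Å at the transition state. The product end offers the comparison, with a C8-C4 distance of 1.43 Å at the product end of the path and an O7-C1 distance of 1.35 Å. To follow the bonds in terms of electrons, note that the charges are IAO charges and the bond orders are of Wiberg's kind, in the IAO basis, at B3LYP-D3(BJ)/def2-SVP. C8-C4 stands at 22% of its change in bond order at the transition state, and O7-C1 stands at 15% of its change in bond order. The two forming bonds have made 18% of their change in bond order on average, and the saddle point is early. Between the partners, the same structure carries a net charge of -0.01 e on partner A at the transition state and a net charge of 0.01 e on partner B at the transition state. Turning to the frontier orbitals, the gap from the HOMO of partner A to the LUMO of partner B at B3LYP-D3(BJ)/def2-SVP, 7.8 eV, and the gap from the HOMO of partner B to the LUMO of partner A at B3LYP-D3(BJ)/def2-SVP, 7.9 eV, are about the same.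

Now the height of the step. Here the level is ωB97M-V/def2-TZVP//B3LYP-D3(BJ)/def2-SVP in the gas phase, energies are told in electronic energy and a barrier is measured from the separated molecules, save where something else is named. The calculation gives a barrier that comes to 14.1 kcal/mol in electronic energy above the separated molecules at ωB97M-V/def2-TZVP//B3LYP-D3(BJ)/def2-SVP in the gas phase. The opening question calls for a division of that climb into its parts, and here the 15.9 kcal/mol of electronic energy to distort partner A, the 5.4 kcal/mol of electronic energy to distort partner B and the electronic interaction energy of -11.5 kcal/mol between them add up to the barrier of 9.8 kcal/mol in electronic energy above the separated molecules at B3LYP-D3(BJ)/def2-SVP in the gas phase. As for the price paid by each molecule, the electronic distortion energy of partner B at B3LYP-D3(BJ)/def2-SVP in the gas phase, 5.4 kcal/mol, is smaller than that of partner A, 15.9 kcal/mol. The step ends with a -85.2 kcal/mol reaction energy in electronic energy between the separate, relaxed molecules of the two sides at ωB97M-V/def2-TZVP//B3LYP-D3(BJ)/def2-SVP in the gas phase.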